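The forecaster could see the two drawn molecules, the ring they close to and the list of bonds that change. It could see no energy, no distance and no bond order, and everything it said had to come from the drawings alone. Written out with labels on the reacting atoms, the step is `COC(=O)C[N+:7](=[CH2:9])[O-:1].C[C:8]#[CH:6]>>COC(=O)C[N:7]1[CH2:9][C:8](C)=[CH:6][O:1]1`. To fix the names, partner A is `[CH2:9]=[N+:7]([O-:1])CC(=O)OC`, which bears O1, N7 and C9, and partner B is `[CH:6]#[C:8]C`, which bears C6 and C8. In partner A the nitrogen N7 carries a formal positive charge and O1 a formal negative one, C9 is an unsubstituted methylene end, and the ester group hangs on a separate methylene attached to N7. In partner B the methyl group stands on C8, and C6 bears only a hydrogen. C9-C8 forms and O1-C6 forms, and the product as drawn is a ring of five atoms with one double bond left between C8 and C6.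

From the structures the forecaster reasoned that the ester group would do little to the reacting end of partner A, since it thought the group too remote to conjugate with the carbon-nitrogen double bond. The forecaster judged the dipole to be compact, because its carbon end is a plain methylene. To the forecaster, partner B was only a weakly activated reaction partner, and it thought that alkynes should react somewhat more slowly than alkenes in ring closures of this kind. From this the forecaster concluded that both partners would bring little help, and it expected a barrier in the usual range for this type of addition. The forecaster pictured an uneven closure of the ring. It reasoned that the carbon-carbon contact should be the tighter of the two, while the oxygen-carbon contact was expected to stay longer. The forecaster also assumed that a great deal of energy would be released on closing the ring, so it expected a transition state that comes early, with both new bonds still long.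

Now to the optimised saddle point, where the reacting atoms form a ring of five atoms. The geometry comes before any energy. On the carbon side the calculation places C9-C8 at 2.19 Å at the transition state, against C9-C8 at 1.51 Å at the product end of the path. For this distance, the blind forecast of 2.20 Å for C9-C8 at the transition state came out 0.01 Å too long, which counts as a hit. On the oxygen side the same structure has O1-C6 at 2.13 Å, to be set beside O1-C6 at 1.37 Å at the product end of the path. The blind forecast of 2.40 Å for O1-C6 at the transition state came out 0.27 Å too long. The guess that the carbon-carbon contact would be the shorter of the two did not hold.

How far have the two new bonds come by then? A word on the bookkeeping is needed here: the charges are IAO charges and the bond orders are of Wiberg's kind, in the IAO basis, at B3LYP-D3(BJ)/def2-SVP. By that count C9-C8 stands at 34% of its change in bond order at the transition state, and O1-C6 stands at 29% of its change in bond order. Over the pair, the two forming bonds have made 31% of their change in bond order on average. Regarding the place of the saddle point on the way from reactants to product, the blind forecast that the transition state would be early holds: the transition state is early.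

That leaves the height of the hill. One convention covers what comes next: energies are given in electronic energy at ωB97M-V/def2-TZVP//B3LYP-D3(BJ)/def2-SVP in the gas phase, unless something else is named, and a barrier is counted from the separated molecules. The closed ring lies at a -51.3 kcal/mol reaction energy in electronic energy between the separate, relaxed molecules of the two sides at ωB97M-V/def2-TZVP//B3LYP-D3(BJ)/def2-SVP in the gas phase. The cost of bending the two molecules into shape is available at the level of the geometry, where the 14.3 kcal/mol of electronic energy to distort partner A, the 9.6 kcal/mol of electronic energy to distort partner B and the electronic interaction energy of -16.3 kcal/mol between them add up to the barrier of 7.6 kcal/mol in electronic energy above the separated molecules at B3LYP-D3(BJ)/def2-SVP in the gas phase. For the climb itself the computed result is a 13.3 kcal/mol barrier in electronic energy above the separated molecules at ωB97M-V/def2-TZVP//B3LYP-D3(BJ)/def2-SVP in the gas phase. Against that figure, the blind forecast of 17.5 kcal/mol for the barrier in electronic energy above the separated molecules at ωB97M-V/def2-TZVP//B3LYP-D3(BJ)/def2-SVP in the gas phase came out 4.2 kcal/mol too high.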